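What sits on the reacting atoms, as drawn? The reaction is `C1C(C(N(C[C:2]#[CH:5])C)=O)CCN(C1)c1ccc(cc1)S(=O)(C1(C(=O)NO)CCOCC1)=O.c1(ccc(cc1)[N:4]=[N+:3]=[N-:8])OC>>C(NO)(=O)C1(CCOCC1)S(=O)(c1ccc(N2CCC(CC2)C(=O)N(C)C[c:2]2[cH:5][n:4](-c3ccc(cc3)OC)[n:3][n:8]2)cc1)=O`. C5 carries a single hydrogen, C2 carries a methylene group bound to an amide nitrogen, N4 carries the anisyl ring with its para methoxy group, and N8 is the terminal azide nitrogen, with N3 between it and N4. The reaction is a cycloaddition of an azide to a terminal alkyne that gives the 1,4-triazole. C5-N4 and C2-N8 must form.

What can be said of the barrier from the structures? The forecaster had the structures, the bonds that change, the method and what was asked, but no number. The forecaster reasoned that the alkyne was not activated. It judged that the methoxy group would change the barrier little. The forecaster expected the main cost to be the bending of the linear azide and the alkyne, and expected early bond formation to repay it only in part.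

And the transition state? The forecaster pictured it as fairly synchronous. It reasoned that N8 was free to approach closer. The forecaster expected N4 to be less free, because its substituent would have to bend away and it would keep some conjugation with the ring. It concluded that C2-N8 should be slightly shorter than C5-N4. The origin of both geometries and energies is the neural network potential OrbMol v2. The potential approximates ωB97M-V/def2-TZVPD. A small network taught on similar steps at the potential's target DFT level corrected geometries and energies alike.

How far apart do the reacting atoms stand at the saddle point? The transition state shows lengths of 2.13 Å for C5-N4 and 2.16 Å for C2-N8. The guess of 2.20 Å for C5-N4 lay 0.07 Å too long. For the bond at C2, the forecast of 2.15 Å for C2-N8 came out 0.01 Å too short. What reference do those distances need? The finished ring has C5-N4 measuring 1.35 Å in the path's last minimum, with a C2-N8 length of 1.36 Å at the product end of the path.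

How much bonding do the distances at the saddle point carry? Charges and Wiberg bond orders are from GFN2-xTB. The forming bonds stand at a C5-N4 bond order of 0.25 at the saddle and a C2-N8 bond order of 0.26. And the bonds inside each partner? The same structure has a C5-C2 bond order of 2.59, beside an N3-N8 bond order of 2.08.

How high does that saddle point stand? Counting starts at the separate molecules, in gas-phase electronic energy. The climb comes out as an 18.1 kcal/mol barrier. The blind guess of 19.0 kcal/mol for the barrier ended up 0.9 kcal/mol too high. How do the two sides of the step compare? The step carries an energy change of -74.6 kcal/mol, between the separate, relaxed molecules of the two sides. The path started from a single initial conformer.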